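Which groups sit at the reacting atoms? The reactant, `[CH3:7][N:5]1C[C@H:4]1C#N`, carries a cyano group and the hydrogen H4 on C4, and a methyl group on the ring nitrogen N5; C7 is the carbon of that methyl group, and H7 is one of its hydrogens. The reaction as drawn is `N#C[C@@H:4]1C[N:5]1[CH3:7]>>N#C[C:4]1=[N+:5]([CH2-:7])C1.[H][H]`.

In this step a hydrogen-hydrogen bond forms, two carbon-hydrogen bonds break and a carbon-nitrogen single bond becomes a double bond; the steps of its class, steps that start from one molecule, taken from two public data sets and computed anew, all share this pattern of bonds between the same elements. Of a structure only the changing bonds, and which of them have an atom in common, decide on membership; 7 non-hydrogen atoms is the largest member's size.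

What is the ring of the reactant? It has three members: two carbons and one nitrogen. C4 and N5 are neighbours in it, and a methylene carbon closes it. The reactant is drawn with no formal charges.

Which hydrogens are lost, and from where? C4-H4 breaks at the ring carbon that bears the cyano group, and C7-H7 breaks at the methyl group. C4 and C7 are both bonded to N5, and neither is bonded to the other. H7-H4 forms, and these two atoms depart as the molecule `[H][H]`.

What is new in the other product, `[CH2-:7][N+:5]1=[C:4](C#N)C1`? It is drawn with a ring double bond at C4, which now bears the cyano group and no hydrogen. N5 carries a positive formal charge, and C7 is now a methylene end with a negative formal charge.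

The geometries come from B3LYP-D3(BJ)/def2-SVP; the barriers, electronic energies in the gas phase, count from the minimum at the reactant end of the path. At B3LYP/def2-SVP this step's barrier is 79.0 kcal/mol, at B3LYP-D3(BJ)/def2-SVP 77.4 kcal/mol: a move by -1.6 kcal/mol. Among the 49 steps of its class computed alike the median move is -1.6 kcal/mol; between -2.1 kcal/mol and -1.2 kcal/mol lie eight of ten: this step lies inside that span. The barrier at B3LYP-D3(BJ)/def2-SVP of a next step computed alike is estimated by its barrier at B3LYP/def2-SVP with the class's median added, give or take 0.5 kcal/mol: eight of ten or more of the counted steps lay inside. With nothing added this step's barriers at B3LYP/def2-SVP and at B3LYP-D3(BJ)/def2-SVP lie 1.6 kcal/mol apart; adding the median gives 77.4 kcal/mol and leaves 0.0 kcal/mol: within the allowance. The 49 steps counted include this step. On the same geometries the more reliable ωB97M-V/def2-TZVP gives this step a barrier of 87.8 kcal/mol.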